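What sits on the reacting atoms? In the diene `[CH2:5]=[CH:9][C:7](=[CH2:3])Cl` the chlorine stands on C7, an inner carbon, and the two ends C3 and C5 are plain methylene groups. In the alkene `[CH2:4]=[C:8](CO)C(=O)OC` the carbon C8 bears both the methyl ester group and the hydroxymethyl group, while C4 is a methylene end.

Which bonds must change? C5-C8 forms and C3-C4 forms, and a ring of six carbons results, `COC(=O)[C@@:8]1(CO)[CH2:5][CH:9]=[C:7](Cl)[CH2:3][CH2:4]1`. C9-C7 rises to a double bond. C5-C9 drops to a single bond, C7-C3 drops to a single bond and C8-C4 drops to a single bond. At the exo saddle point, with the diene s-cis, the reacting atoms form a ring of six atoms.

How high would one place the climb from the structures alone? The forecaster reasoned that the ester group conjugated with the alkene should make the addition easy. It reasoned that building a carbon with four carbon neighbours at C8 should make the climb costlier than for an unsubstituted acrylate. For the reaction energy, the forecaster argued that trading two pi bonds for two sigma bonds should release much energy. It thought that the quaternary centre and the lost conjugation of the ester should take a little of that back.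

An energy needs a convention: the level is ωB97M-V/def2-TZVP//B3LYP-D3(BJ)/def2-SVP in the gas phase and the energies are given in electronic energy, unless something else is named; a barrier is counted from the separated molecules. For the climb to the saddle point the calculation finds a 17.6 kcal/mol barrier in electronic energy above the separated molecules at ωB97M-V/def2-TZVP//B3LYP-D3(BJ)/def2-SVP in the gas phase. The blind forecast of 23.5 kcal/mol for the barrier in electronic energy above the separated molecules at ωB97M-V/def2-TZVP//B3LYP-D3(BJ)/def2-SVP in the gas phase lies 5.9 kcal/mol over the calculated value. On the energy of the whole step, the blind forecast of -37.0 kcal/mol for the reaction energy in electronic energy between the separate, relaxed molecules of the two sides at ωB97M-V/def2-TZVP//B3LYP-D3(BJ)/def2-SVP in the gas phase lies 11.7 kcal/mol over the calculated value.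

What does the same saddle point cost in other kinds of energy? Zero-point energy is the vibrational energy that a molecule keeps even in its lowest vibrational state. With it included, the computed value is a 19.1 kcal/mol barrier in electronic energy with zero-point energy above the separated molecules at ωB97M-V/def2-TZVP//B3LYP-D3(BJ)/def2-SVP in the gas phase. The enthalpy comes next: going from electronic energy to enthalpy at B3LYP-D3(BJ)/def2-SVP in the gas phase moves the barrier, counted from the separated molecules, by 1.0 kcal/mol, which counts as about the same.

What of the free energy? Here going from electronic energy to free energy (harmonic, 1 atm) at B3LYP-D3(BJ)/def2-SVP in the gas phase raises the barrier, counted from the separated molecules, by 14.4 kcal/mol. With the low modes treated after Grimme one has a 32.9 kcal/mol barrier in free energy (low modes after Grimme, 1 atm) above the separated molecules at ωB97M-V/def2-TZVP//B3LYP-D3(BJ)/def2-SVP in the gas phase.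

Which number belongs to the other standard state? With harmonic modes the result is a 30.1 kcal/mol barrier in free energy (harmonic, 1 M) above the separated molecules at ωB97M-V/def2-TZVP//B3LYP-D3(BJ)/def2-SVP in the gas phase.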